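What could the forecaster see? Two drawn molecules, the product, the bonds that change, the level and the medium. What it could not see: any number from the calculation. I keep that line sharp before I go on.

I start with the structures myself. Partner A is `CS[c:3]1[cH:4][cH:9][cH:7]o1`, which bears C3, C4, C7 and C9, and partner B is `[CH2:6]=[CH:2]C(N)=O`, which bears C2 and C6. Partner A is a five-membered ring with one oxygen, and a methylthio group stands on C3. Partner B carries an amide group on C2, while C6 is a bare methylene end. Two new bonds appear in the product. C3-C2 forms. C7-C6 forms. C4-C9 rises to a double bond. C2-C6, C3-C4 and C7-C9 drop to single bonds. The ring oxygen ends up as a bridge between C3 and C7. The reacting atoms form a ring of six atoms at the transition state, and the shape is endo, with the amide carbonyl group s-cis to the C2-C6 double bond.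

Now the forecaster's line of thought. The forecaster reasoned that the methylthio group feeds electrons into the ring of partner A. It reasoned that the amide group pulls electrons out of the double bond of partner B. The forecaster argued that the donor on C3 pushes the largest orbital weight to the remote end, C7. That end should pair with the unsubstituted carbon, C6. So C7-C6 was expected to be the shorter contact at the saddle point. C3-C2 joins two substituted carbons, and the forecaster expected it to lag and to be the longer contact. On the barrier, the forecaster thought that the ring of partner A would be a reluctant reaction partner. It reasoned that the ring must give up part of its special stabilisation. The barrier should therefore sit above that of simple open-chain analogues, and the donor was expected to take some of it back. On the look of the saddle point, the forecaster judged that the new bonds would still be long. It reasoned that the carbons would be only partly pyramidal. The forecaster concluded that the transition state would be neither early nor late.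

Geometry comes next in my own walk. I take the contact between the two substituted carbons. The optimised saddle point has C3-C2 at 2.49 Å at the transition state. The forecast of 2.45 Å for C3-C2 is 0.04 Å shorter than the calculated value and counts as a hit.

Then the other contact, at the methylene end. Here the structure shows C7-C6 at 1.86 Å. For this distance, the forecast of 2.12 Å for C7-C6 is 0.26 Å longer than the calculated value.

How far have the bonds come? I need a convention: the charges are IAO charges and the bond orders are of Wiberg's kind, in the IAO basis, at B3LYP-D3(BJ)/def2-SVP. In these terms, C3-C2 has made 24% of its change in bond order at the transition state, and C7-C6 has made 61% of its change in bond order. As a mean value, the two forming bonds have made 43% of their change in bond order on average. On the position of the saddle point along the path: the blind forecast that the transition state would be central holds: this is a central transition state.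

How high is the climb? One convention before any energy: unless something else is named, an energy here is an enthalpy at ωB97M-V/def2-TZVP on geometries from B3LYP-D3(BJ)/def2-SVP in the gas phase, and a barrier is counted from the separated molecules. The calculation finds a 17.3 kcal/mol barrier in enthalpy above the separated molecules at ωB97M-V/def2-TZVP//B3LYP-D3(BJ)/def2-SVP in the gas phase. The blind forecast of 21.0 kcal/mol for the barrier in enthalpy above the separated molecules at ωB97M-V/def2-TZVP//B3LYP-D3(BJ)/def2-SVP in the gas phase lies 3.7 kcal/mol over the calculated value.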